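Student: How high is the barrier of this step, and from where do I count it?

Tutor: Start with the drawing. In `C[CH2:8][C:3](=O)[N:7]=[N+:5]=[N-:4]`, C3 carries the carbonyl oxygen, the ethyl group through its methylene carbon C8, and N7, the near end of the azide chain N7, N5, N4. On the other side stand `C[CH2:8][N:7]=[C:3]=O` and `[N:5]#[N:4]`. So C8-N7 forms, while C8-C3 and N7-N5 break. The ethyl group thus ends up on N7, and N5 and N4 form a separate molecule.

As drawn, from left to right, this step is a Curtius rearrangement.

What might one foresee from these structures? The forecaster reasoned that loss of dinitrogen from N7 would be the driving event. It expected the ethyl group to migrate to N7 with its bonding pair. The forecaster judged that a primary alkyl group should migrate less readily than a branched alkyl or aryl group. It reasoned that the barrier should sit in the usual range for an acyl azide decomposing under gentle heating. The forecaster also reasoned that the triple bond of dinitrogen and the strong cumulated bonds of the isocyanate would outweigh the lost carbon-carbon bond and the weak azide nitrogen bonds. It expected the products to lie well below the reactant.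

Now let us put figures on this step. What follows is electronic energy at ωB97M-V/def2-TZVP on geometries from B3LYP-D3(BJ)/def2-SVP in the gas phase wherever nothing else is named, with each barrier counted from the reactant at its lowest located minimum.

For this saddle point the calculation arrives at a barrier of 27.8 kcal/mol in electronic energy above the reactant at its lowest located minimum at ωB97M-V/def2-TZVP//B3LYP-D3(BJ)/def2-SVP in the gas phase. The blind forecast of 27.0 kcal/mol for the barrier in electronic energy above the reactant at its lowest located minimum at ωB97M-V/def2-TZVP//B3LYP-D3(BJ)/def2-SVP in the gas phase lies 0.8 kcal/mol under the calculated value and counts as a hit.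

The two products come with a -51.8 kcal/mol reaction energy in electronic energy between the separate, relaxed molecules of the two sides at ωB97M-V/def2-TZVP//B3LYP-D3(BJ)/def2-SVP in the gas phase. The blind forecast of -42.0 kcal/mol for the reaction energy in electronic energy between the separate, relaxed molecules of the two sides at ωB97M-V/def2-TZVP//B3LYP-D3(BJ)/def2-SVP in the gas phase lies 9.8 kcal/mol over the calculated value.

Your second question concerns the starting point. One molecule reacts here, and the path has its own end on the reactant side. From that point the count comes to a barrier of 27.8 kcal/mol in electronic energy above the minimum at the reactant end of the path at ωB97M-V/def2-TZVP//B3LYP-D3(BJ)/def2-SVP in the gas phase.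

Next, keep the geometries and change the method. Keeping the structures of the saddle point and of the minima on both sides as B3LYP-D3(BJ)/def2-SVP gave them, the barrier in electronic energy above the reactant at its lowest located minimum in the gas phase is 36.4 kcal/mol at B3LYP-D3(BJ)/def2-SVP, 30.5 kcal/mol at B3LYP-D3(BJ)/def2-TZVP, 41.7 kcal/mol at PBE0-D3(BJ)/def2-SVP and 27.8 kcal/mol at ωB97M-V/def2-TZVP.

Changing the basis set alone: set against B3LYP-D3(BJ)/def2-SVP, B3LYP-D3(BJ)/def2-TZVP//B3LYP-D3(BJ)/def2-SVP lowers the barrier, counted from the reactant at its lowest located minimum, by 6.0 kcal/mol, both in electronic energy in the gas phase.

Changing the functional alone: set against B3LYP-D3(BJ)/def2-SVP, PBE0-D3(BJ)/def2-SVP//B3LYP-D3(BJ)/def2-SVP raises the barrier, counted from the reactant at its lowest located minimum, by 5.3 kcal/mol, both in electronic energy in the gas phase.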